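Which bonds change in this step, what barrier does the calculation give it, and where does that barrier stand among the steps of its class? In `O=C1O[NH:1][CH2:2][CH2:4][C:5]1=O>>[CH2:4]=[CH2:2].O=C1O[NH:1][C:5]1=O`, C5 is a carbonyl carbon with a second carbonyl carbon next to it, the one that bears the ring oxygen; N1 bears one hydrogen and that same ring oxygen; C2 and C4 are methylene groups, C2 on N1 and C4 on C5. What changes in this step is this: a carbon-nitrogen bond forms, a carbon-carbon bond breaks, a carbon-nitrogen bond breaks and a carbon-carbon single bond becomes a double bond; the class of this step holds steps that start from one molecule, taken from two public data sets and computed anew, that share one pattern of such changes with it. In the steps of one class the same bonds change and the same ones share an atom; the members have at most 10 non-hydrogen atoms. The single reactant `O=[C:5]1[CH2:4][CH2:2][NH:1]OC1=O` is a ring of six atoms, and two molecules come out of it. C4-C5 breaks and C2-N1 breaks, and the two methylene carbons leave the ring as one unit. C2-C4 rises to a double bond, giving ethene, `[CH2:4]=[CH2:2]`, with a methylene end at C2 and one at C4. N1-C5 forms, a new bond that closes the remaining atoms into a ring of four in `O=[C:5]1[NH:1]OC1=O`, where N1 now bears C5 in place of C2 and C5 bears N1 in place of C4. At the saddle point, N1, C2, C4 and C5 form a ring of four atoms. Electronic energies in the gas phase, barriers from the minimum at the reactant end of the path; both levels on geometries from B3LYP-D3(BJ)/def2-SVP. At B3LYP/def2-SVP this step's barrier is 66.7 kcal/mol, at B3LYP-D3(BJ)/def2-SVP 66.2 kcal/mol: a move by -0.5 kcal/mol. In its class, 419 steps computed alike, the same change comes to -0.5 kcal/mol in the median and to between -1.5 kcal/mol and +0.1 kcal/mol in eight of ten: this step lies inside that span. The class's median move is small, -0.5 kcal/mol, so it is the allowance that counts; take the barrier at B3LYP/def2-SVP of a next step computed alike and add the median of its class; the barrier at B3LYP-D3(BJ)/def2-SVP should lie within 1.0 kcal/mol of that: eight of ten or more of the counted steps lay inside. This step itself: 66.7 kcal/mol at B3LYP/def2-SVP against 66.2 kcal/mol at B3LYP-D3(BJ)/def2-SVP, 0.5 kcal/mol apart; with the median added 66.2 kcal/mol, 0.0 kcal/mol apart: within the allowance. This step is one of the 419 steps counted.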